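Read the drawing from the left: in `N[C:4]1=[CH:9]O[CH2:8][CH2:2][NH:7]1>>N/[C:4]([C@@H:9]1O[CH2:8]1)=[NH+:7]/[CH2-:2]`, an amino group and the ring nitrogen N7 both sit on C4, and C4 carries a double bond to C9, which bears one hydrogen and the ring oxygen. A class here gathers steps in which the same bonds change; in this step a carbon-carbon bond forms, a carbon-carbon bond breaks, a carbon-nitrogen single bond becomes a double bond and a carbon-carbon double bond becomes a single bond; its fellow members are steps that start from one molecule, from a public data set, recomputed here. For the class it counts which bonds change and which of them share an atom, nothing else in the molecule; no member has more than 9 non-hydrogen atoms.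

The reactant is a neutral six-membered ring made up of C4, C9, the oxygen, C8, C2 and N7, in that order. C8 and C2 are two methylene carbons side by side, with C8 bonded to the oxygen and C2 bonded to N7, and N7 bears one hydrogen. The C8-C2 bond breaks and the C8-C9 bond forms. C4-C9 drops to a single bond. The product has a new three-membered ring of C8, C9 and the oxygen, with C9 as the ring carbon joined to C4, and C9 is drawn with a defined configuration. C4 now bears a double bond to N7. N7 carries a positive formal charge and C2, a methylene end on N7, a negative one. These two charges sit on neighbouring atoms, and the molecule as a whole is neutral.

Barriers from the minimum at the reactant end of the path, in electronic energy, in the gas phase, on geometries optimised at B3LYP-D3(BJ)/def2-SVP. 87.0 kcal/mol at B3LYP-D3(BJ)/def2-SVP, 91.9 kcal/mol at ωB97M-V/def2-TZVP: this step's barrier moves by +4.9 kcal/mol between the two. Of its class 38 steps are computed alike: for them that move has a median of +5.1 kcal/mol, and eight of ten lie between +2.8 kcal/mol and +7.4 kcal/mol: this step lies inside that span. For a next step of this class computed alike, add the class's median to its barrier at B3LYP-D3(BJ)/def2-SVP and allow 2.3 kcal/mol either way for the barrier at ωB97M-V/def2-TZVP: eight of ten or more of the counted steps lay inside. If nothing is added, this step's barrier at B3LYP-D3(BJ)/def2-SVP is 4.9 kcal/mol off the one at ωB97M-V/def2-TZVP; the class's median added gives a sum of 92.1 kcal/mol, 0.2 kcal/mol away: within the allowance. This step is one of the 38 steps counted.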